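In the reaction as drawn, `O=[C:5]=[CH2:8].C1C[CH:4]=[CH:3]O1>>O=[C:5]1[CH2:8][C@H:3]2OCC[C@@H:4]12`, an oxygen atom is attached to one reacting carbon of each partner: the carbonyl oxygen stands on C5 of the ketene, and the ring oxygen stands on C3 of the alkene. C3 also carries one hydrogen, while its neighbour across the double bond, C4, carries one hydrogen and a ring methylene group. The step drawn here, read from left to right, is a [2+2] cycloaddition of a ketene with an alkene to a cyclobutanone. The ketene is a chain of the carbonyl oxygen, C5 and C8, joined by two double bonds; C5 bears no hydrogen, and C8 bears two hydrogens and no further substituent. The alkene is a five-membered ring made of the oxygen, C3, C4 and two methylene groups, which run as a chain from C4 back to the oxygen. Its one double bond joins C3 to C4. Two bonds form in this step: C8-C3 joins the methylene end of the ketene to the oxygen-bearing carbon of the alkene, and C5-C4 joins the carbonyl carbon to the other alkene carbon. C8-C5 drops to a single bond, and C4-C3 drops to a single bond. The carbon-oxygen double bond at C5 is drawn on both sides of the arrow, and no hydrogen changes its carbon. New in the product is a four-membered ring of C3, C4, C5 and C8, fused to the five-membered ring along C4-C3; C3 now bears C8 beside its oxygen, and C4 bears C5 beside its methylene neighbour. C3 and C4 are drawn with a defined configuration. On geometries from B3LYP-D3(BJ)/def2-SVP throughout: electronic energies in the gas phase, with barriers from the separated molecules. 15.6 kcal/mol at B3LYP/def2-SVP, 9.9 kcal/mol at B3LYP-D3(BJ)/def2-SVP: this step's barrier moves by -5.7 kcal/mol between the two. The 86 steps of its class computed alike show -6.1 kcal/mol in the median for that change, eight of ten between -7.0 kcal/mol and -5.3 kcal/mol: this step lies inside that span. For a next step of this class computed alike: add the class's median to the barrier at B3LYP/def2-SVP and allow for 0.9 kcal/mol: so near the sum came to the barrier at B3LYP-D3(BJ)/def2-SVP in eight of ten or more of these steps. Held against this step: the sum, 9.5 kcal/mol, lies 0.4 kcal/mol from the barrier at B3LYP-D3(BJ)/def2-SVP, 9.9 kcal/mol: inside the allowance.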